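What sits on the reacting atoms? The step as drawn is `C[S@:9](=O)[O:3][CH2:8][C:4](c1ncco1)=[CH2:6]>>C[S@@:9](=O)([CH2:6][C:4](c1ncco1)=[CH2:8])=[O:3]`. On the left, S9 carries a methyl group and a doubly bonded oxygen, and it reaches the carbon chain through O3. That oxygen is bonded to the methylene carbon C8. C8 is bonded to C4, and C4 bears an oxazole ring and a double bond to the methylene end C6. On the right, S9 keeps its methyl group and its doubly bonded oxygen, O3 is bonded to S9 alone, and C6 is bonded to S9. So C6-S9 forms and C8-O3 breaks. C4-C8 rises to a double bond, C6-C4 drops to a single bond, and O3-S9 rises to a double bond. The oxazole ring stands on C4 on both sides. At the transition state the reacting atoms form a ring of five atoms. The step drawn here, read from left to right, is a [2,3] rearrangement of an allyl sulfinate to an allyl sulfone.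

What has to be known before anyone quotes "the barrier" of this step? Which kind of energy is meant, counted from which structure, at which level and in which medium? If the level changes and the structures stay, does the number stay? And where does the path end?

Read every energy as electronic energy at ωB97M-V/def2-TZVP on geometries from B3LYP-D3(BJ)/def2-SVP in the gas phase unless the sentence names something else, and every barrier as measured from the reactant at its lowest located minimum. How high, then, is the saddle point on that footing? The calculation finds a barrier of 33.7 kcal/mol in electronic energy above the reactant at its lowest located minimum at ωB97M-V/def2-TZVP//B3LYP-D3(BJ)/def2-SVP in the gas phase.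

A sceptic next keeps the structures and changes only the level. Level after level on the same structures (the saddle point and the minima on both sides, from B3LYP-D3(BJ)/def2-SVP), the barrier in electronic energy above the reactant at its lowest located minimum in the gas phase reads 34.9 kcal/mol at B3LYP-D3(BJ)/def2-SVP, 33.7 kcal/mol at B3LYP/6-31G(d), 39.7 kcal/mol at M06-2X/6-31G(d), 35.0 kcal/mol at M06-2X/def2-TZVP and 33.7 kcal/mol at ωB97M-V/def2-TZVP.

How far does each of three levels stand from the one that supplied the geometries? Taking them in turn, with B3LYP-D3(BJ)/def2-SVP as the reference, B3LYP/6-31G(d)//B3LYP-D3(BJ)/def2-SVP gives a barrier, counted from the reactant at its lowest located minimum, that is 1.2 kcal/mol lower, in electronic energy in the gas phase. Next, with B3LYP-D3(BJ)/def2-SVP as the reference, M06-2X/6-31G(d)//B3LYP-D3(BJ)/def2-SVP gives a barrier, counted from the reactant at its lowest located minimum, that is 4.8 kcal/mol higher, in electronic energy in the gas phase. Lastly, with B3LYP-D3(BJ)/def2-SVP as the reference, M06-2X/def2-TZVP//B3LYP-D3(BJ)/def2-SVP moves the barrier, counted from the reactant at its lowest located minimum, by no more than 0.1 kcal/mol, which counts as about the same, in electronic energy in the gas phase.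

Where does the step lead? The path has a reaction energy in electronic energy between the minima at the two ends of the path at B3LYP-D3(BJ)/def2-SVP in the gas phase that comes to 0.4 kcal/mol. The path also has a reaction energy in electronic energy between the minima at the two ends of the path at ωB97M-V/def2-TZVP//B3LYP-D3(BJ)/def2-SVP in the gas phase that comes to -14.1 kcal/mol.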